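`C[C:1]1=[CH:3]C[CH:5]=[CH:6]1.C[CH:9]=[O:4]>>C[C:1]1=[CH:6][C@@H:5]2C[C@H:3]1[C@H:9](C)[O:4]2`

`COC(=O)[C:1]1=[CH:3]C[CH:5]=[CH:6]1.C[CH:9]=[O:4]>>COC(=O)[C:1]1=[CH:6][C@@H:5]2C[C@H:3]1[C@H:9](C)[O:4]2`

The two reactions drawn here belong to one class: read from left to right, each is a hetero-Diels-Alder reaction of a diene with a heterodienophile.

One group separates the two reactions: the methyl member carries a methyl group on C1 of its five-membered ring, and the methoxycarbonyl member carries a methoxycarbonyl group, a methyl ester, on that same atom. The rest of the drawing is shared. Each diene is a cyclopentadiene ring with double bonds at C3-C1 and C6-C5, and an unlabelled methylene carbon links C3 and C5. The partner in each member is acetaldehyde, whose carbonyl carbon C9 bears a methyl group and whose carbonyl oxygen is O4. In each member two bonds form, C3-C9 and C5-O4, and no bond breaks entirely. C3-C1, C6-C5 and C9-O4 each drop to a single bond, and C1-C6 rises to a double bond. The varied group stands on C1, an inner carbon of the diene that forms no new bond to the partner. C1 is directly bonded to C3, where C3-C9 forms. Each product is a bicyclic ether: a six-membered ring runs through C1, C6, C5, O4, C9 and C3, the methylene carbon spans C3 and C5, and the varied group stays on C1, at one end of the C1-C6 double bond.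

For either member a barrier is the height above the separated molecules; no structure is optimised anew for the other kind of energy: geometries and harmonic frequencies are those of B3LYP-D3(BJ)/def2-SVP; a gap is called only where it is larger than 1.0 kcal/mol; the barriers are given at B3LYP-D3(BJ)/def2-SVP, in the gas phase, all of them; a free energy here means 298.15 K and an ideal gas at 1 atm for every molecule; from two separated molecules a barrier in free energy also counts the free motion that is lost when the two move as one at the saddle point, which the electronic energy leaves out.

In electronic energy the barrier is 16.9 kcal/mol for the methyl member and 17.5 kcal/mol for the methoxycarbonyl member: the two lie 0.6 kcal/mol apart, too close to call.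

For the methyl member the barrier in free energy is 32.2 kcal/mol, for the methoxycarbonyl member it is 33.4 kcal/mol, a gap of 1.2 kcal/mol with the methyl member as the lower.

The barriers move by +15.3 kcal/mol for the methyl member and by +15.9 kcal/mol for the methoxycarbonyl member between electronic energy and free energy: the gap (the methoxycarbonyl member's barrier less the methyl member's) goes from +0.6 kcal/mol to +1.2 kcal/mol and so moves by 0.6 kcal/mol.

With 509 pairs of 516 reactions of this class counted, the median size of a barrier's move is 15.2 kcal/mol, that of a gap's move 0.4 kcal/mol; 0.7 kcal/mol or less is the move of eight gaps in ten; the order that is called in electronic energy, in 357 pairs, stands in free energy in 325, is turned round in none and is too close to call in 32; this pair is among those counted.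

If a further pair of this class is in question, the gap in free energy is estimated as the gap in electronic energy, plus or minus 0.7 kcal/mol in eight cases of ten; a single barrier is another matter: its median move, 15.2 kcal/mol, is at least twice the gap's, 0.4 kcal/mol; the 0.7 kcal/mol comes from the spread of the gaps' moves and says nothing of the error of the harmonic treatment.

The gap of this pair moves by 0.6 kcal/mol, which lies within the 0.7 kcal/mol that covers eight cases of ten; and an order that cannot be called in electronic energy is called in free energy: the lower barrier is the methyl member's.

How often such an estimate holds was counted on some computed cases of the class; for further cases it may hold less often.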